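Seeing `CN1CC[N:5](CCCOc2ccc(/C=C/c3cc(=O)c(O)cn3C)cc2)CC1.CNC(=O)[CH2:7][Cl:1]>>CNC(=O)[CH2:7][N+:5]1(CCCOc2ccc(/C=C/c3cc(=O)c(O)cn3C)cc2)CCN(C)CC1.[Cl-:1]`, the forecaster thought at once of two neutral partners that would have to become a quaternary ammonium cation and a chloride anion. The step drawn here, read from left to right, is a displacement of halide from an alkyl halide by a tertiary amine. The forecaster pictured N5 attacking C7 from the back while chloride would leave. The forecaster reasoned that nothing would solvate the growing separation of charge with no solvent around, and that this should weigh on the barrier. It reasoned that the transition state should lie late, with the energy climbing towards a charge-separated ion pair.

The forecaster argued that several features should ease the climb. It thought that the amide carbonyl next to C7 should help through a low-lying acceptor orbital overlapping the breaking carbon-chlorine bond. It reasoned that the amide nitrogen-hydrogen group could lean towards the departing chloride and steady its growing negative charge. The forecaster judged N5 a strong, polarisable nucleophile that should help too, but its ring and chain substituents should cost something. The forecaster thought that C7 would be an easy target as an open primary centre.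

For the geometry, the forecaster expected the carbon-chlorine bond to be strongly stretched. It expected the forming bond at N5 to be clearly longer than the final bond, but well developed because the transition state should be late.

Now the calculation, and the climb itself. In place of DFT stands OrbMol v2, a neural network potential whose teacher was ωB97M-V/def2-TZVPD; only one starting conformer was followed. What follows is electronic energy from OrbMol v2 in the gas phase, with each barrier counted from the complex of the two partners, wherever nothing else is named. The computed step carries a 27.3 kcal/mol barrier. The blind forecast of 22.0 kcal/mol for the barrier turned out 5.3 kcal/mol too low.

Next comes the saddle point as a structure. Bond orders are Wiberg bond orders from GFN2-xTB and charges are GFN2-xTB charges, on the potential's geometries. There the two changing bonds carry a bond order of 0.35 for N5-C7 at the transition state and a bond order of 0.50 for C7-Cl1. On the two partners, the substrate has given up charge at the transition state, and the chloroacetamide has taken up charge at the transition state.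

Now the lengths. The optimised structure has N5-C7 measuring 2.04 Å at the transition state. The forecast of 2.03 Å for N5-C7 turned out 0.01 Å too short, which counts as a hit. The bond drawn in the quaternary ammonium cation comes with N5-C7 measuring 1.51 Å at the product end of the path. The carbon-chlorine bond gives two values to set side by side, C7-Cl1 measuring 1.79 Å at the reactant end of the path and C7-Cl1 measuring 2.31 Å at the transition state. The forecast of 2.35 Å for C7-Cl1 turned out 0.04 Å too long, which counts as a hit.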